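The forecaster thought first of a four-centre fragmentation, in which the cyano carbon would shift from carbon to nitrogen with no hydrogen taking part. What can be read off the drawing itself? The reactant is `N#[C:5][CH2:3][CH2:1][NH:2]O`. The cyano carbon C5 is bonded to the methylene C3, C3 to the methylene C1, and C1 to the hydroxylamine nitrogen N2. The products are `[CH2:3]=[CH2:1]` and `N#[C:5][NH:2]O`. Between these pictures C3-C5 breaks, C1-N2 breaks, N2-C5 forms, and C1-C3 rises to a double bond. The four reacting atoms make a ring of four at the saddle point.

How high should such a step stand? The forecaster reasoned that a four-membered arrangement of this kind is electronically disfavoured, and it reasoned that the barrier would stand above those of eliminations that move a hydrogen. It thought that the substituents would soften this only somewhat. The forecaster argued that the pi system of the cyano group could let C5 bind partly to C3 and to N2 at once. It reasoned that the lone pair on N2 would let the new bond begin while the old bond to C1 was still partly there. Where would the saddle point lie? The forecaster judged the exchange of bonds to be roughly balanced in energy, so it expected a central transition state. It expected both the breaking C1-N2 bond and the forming N2-C5 bond to be considerably stretched there.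

What has to be known first is the geometry. The calculation gives, for the ring, lengths of 1.52 Å for N2-C5 and 1.74 Å for C3-C5 and 2.08 Å for C1-N2 at the transition state. Distances alone say nothing on how much bonding is present, and for that a definition is needed: by bond order is meant the Wiberg bond order in the IAO basis, by charge the IAO charge, at B3LYP-D3(BJ)/def2-SVP on the data set's geometries. With that in hand the saddle point shows N2-C5 with a bond order of 0.85 at the transition state, C3-C5 with a bond order of 0.63 and C1-N2 with a bond order of 0.43. The bond between the two methylene carbons appears as C1-C3 with a bond order of 1.27. How far has each bond come, set against the reactant and the products? On the new bond: N2-C5 stands at 71% of its change in bond order at the transition state. On the two that break: C3-C5 stands at 40% of its change in bond order, and C1-N2 stands at 58% of its change in bond order. For the whole: on average the three forming and breaking bonds stand at 56% of their change in bond order. Is charge piled up anywhere in the ring? The calculation gives a charge of 0.13 e on C5 and a charge of -0.33 e on C3, beside a charge of -0.18 e on C1 and a charge of -0.12 e on N2.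

Now the energies, and with them the question of what they stand for. Throughout, energies are given in electronic energy at B3LYP-D3/TZVP in the gas phase, unless something else is named, and a barrier is counted from the reactant as the data set optimised it on its own. The energies are the RGD1 data set's own, at B3LYP-D3/TZVP; the set assigned the saddle point to this reaction with a trained classifier and reports no path followed from it at a DFT level; bond orders and charges are ours, at B3LYP-D3(BJ)/def2-SVP on the data set's geometries. For the forward step the calculation gives a 77.0 kcal/mol barrier in electronic energy at B3LYP-D3/TZVP in the gas phase (above the reactant as the data set optimised it on its own). What of the balance between the two sides? The calculation gives a reaction energy of 32.3 kcal/mol in electronic energy at B3LYP-D3/TZVP in the gas phase (between the molecules of the two sides, each as the data set optimised it on its own). At this level, and counted this way, the calculation puts the step further uphill than the rough balance that was forecast. For the way back it gives a reverse barrier of 44.7 kcal/mol in electronic energy at B3LYP-D3/TZVP in the gas phase (above the separate products, each as the data set optimised it on its own).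

That leaves the verdicts, item by item. On the height: the blind forecast of 66.0 kcal/mol for the barrier in electronic energy at B3LYP-D3/TZVP in the gas phase (above the reactant as the data set optimised it on its own) was 11.0 kcal/mol too low. On the new bond: the blind forecast of 1.95 Å for N2-C5 at the transition state was 0.43 Å too long. On the breaking bond to nitrogen: the forecast of 2.05 Å for C1-N2 was 0.03 Å too short, which counts as a hit. On the place of the saddle point: the blind forecast that the transition state would be central holds: this is a central transition state.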